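Given `C(CC)N([C@@H:9]1CC2=C(CC1)C(=O)CCC2)CCC.c12ccccc2C([N:2](C1=O)[O:6])=O>>C1C2=C(CC[C:9](N(CCC)CCC)C2)C(CC1)=O.C1(=O)[N:2](C(=O)c2ccccc12)[OH:6]`, how long are the forming and breaking bonds at the saddle point, and how high does the barrier lie?

In kind, the step is a hydrogen atom transfer to the phthalimide N-oxyl radical.

Begin with the structures. H9-O6 forms and C9-H9 breaks. In the substrate, C9 is a ring carbon of a six-membered ring, and it bears H9 and a nitrogen with two propyl groups. That ring shares its double bond with a second six-membered ring, which holds the ketone. One methylene group separates C9 from the double bond on one side, and two methylene groups separate it on the other. In the phthalimide oxyl, O6 is bonded to N2 and carries the unpaired electron as drawn, and N2 lies in a five-membered ring between two carbonyl groups. In the products, O6 bears the former H9 and C9 carries the unpaired electron.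

Where does H9 stand between C9 and O6? The reference lengths are C9-H9 measuring 1.10 Å at the reactant end and H9-O6 measuring 1.00 Å at the product end of the path. For the saddle point itself, the calculation finds lengths of 1.42 Å for H9-O6 and 1.23 Å for C9-H9 in the transition structure.

N2-O6 is the neighbour of the reacting oxygen, so what does it do across these structures? Its computed values are N2-O6 measuring 1.25 Å at the path's start, N2-O6 measuring 1.31 Å at the transition state and N2-O6 measuring 1.36 Å at the product end.

Now the energies. Here, the zero is the complex of the two partners, in gas-phase free energy (Grimme's treatment of low modes, 298 K, 1 atm). OrbMol v2 (a neural network potential) yielded both energies and geometries. The potential stands in for ωB97M-V/def2-TZVPD. A small network taught on like steps at the potential's target DFT level adjusted the electronic energies and left the geometries unchanged.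

What does it cost to take H9 from a carbon bearing that nitrogen? This step has an activation barrier of 7.7 kcal/mol. And where do the products lie? The step comes out with a -0.3 kcal/mol reaction energy, from start to end of the path, the products lying together as one complex. The barrier starts from one conformer and arrangement of the partners, and a lower one is not ruled out. The saddle point lies below the separated partners. Thermal terms come from the uncorrected potential.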